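Which bonds must be made and broken in `C[C:2](=O)[O:6]/[C:3](C)=[N:7]/c1ccncc1>>C[C:2](=O)[N:7](c1ccncc1)[C:3](C)=[O:6]`, and what stands at the reacting atoms on each side?

The step drawn here, read from left to right, is a Mumm rearrangement.

N7-C2 forms and O6-C2 breaks. C3-O6 rises to a double bond, and C3-N7 drops to a single bond. The reactant is an open-chain isoimide. Its O6 is a single-bonded bridge between C2, the carbonyl carbon of an acetyl group, and C3, a carbon double-bonded to N7. N7 bears a pyridine ring, attached through the ring carbon opposite the ring nitrogen, and in the reactant it has no bond to C2. The product is an imide with N7 at its centre: three carbons are bonded to N7, namely C2, C3 and that ring carbon. O6 in the product is a carbonyl oxygen on C3 and has no bond to C2, so C2 and C3 are both carbonyl carbons flanking N7. C2 and C3 each bear a methyl group. The reactant and the product are isomers, one molecule on each side.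

The class is one in which one molecule becomes another; the two reaction energies told here are taken between the reactant and the product, each at its lowest located minimum, as the product side's energy less the reactant side's; the level is B3LYP-D3(BJ)/def2-SVP in the gas phase, for geometries and harmonic frequencies too; each species counts as an ideal gas at 1 atm, 298.15 K. This step's reaction energy is -12.4 kcal/mol in electronic energy and -10.9 kcal/mol in free energy: a correction of +1.5 kcal/mol. +1.3 kcal/mol is the entropy term by itself: with the count of molecules unchanged, translation carries over and rotation nearly so; the remaining +0.2 kcal/mol of the correction comes from zero-point energy and thermal enthalpy. Over all 14,077 computed steps in which one molecule becomes another, whatever their class, none larger than 26 non-hydrogen atoms, the median of the corrections is 0.0 kcal/mol and four in five fall between -1.7 kcal/mol and +2.8 kcal/mol; for a step whose class is not counted, that gives: the electronic reaction energy as it stands, margin 2.8 kcal/mol. Among 147 counted steps of this class the median correction is +1.7 kcal/mol; +1.0 kcal/mol to +2.3 kcal/mol holds four in five; the step told here stands inside that range. The reaction energy in free energy of a further step of this class is estimated by its electronic reaction energy plus 1.7 kcal/mol, the margin being 0.7 kcal/mol (how far that range reaches from its median); neither margin says how accurate a reaction energy is at this level: each measures the spread of the correction. This step by the coarser rule: -12.4 kcal/mol unchanged, against -10.9 kcal/mol from the calculation, a gap of 1.5 kcal/mol, inside that rule's margin of 2.8 kcal/mol. By the class's median, -12.4 kcal/mol plus 1.7 kcal/mol, the estimate for this step is -10.7 kcal/mol: a gap of 0.2 kcal/mol to the computed -10.9 kcal/mol, inside the class's margin of 0.7 kcal/mol; of the two the class's rule lands nearer.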